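The diene `C[C:7](=[CH2:5])[C:4](F)=[CH2:9]` has its two substituents on the inner carbons: C7 bears a methyl group and C4 bears a fluorine atom. Each of these carbons is double-bonded to a methylene end, C5 on C7 and C9 on C4. The aldehyde `CC[CH:6]=[O:8]` has an ethyl group on its carbonyl carbon C6, and O8 is the carbonyl oxygen. Neither methylene end carries a group of its own; one stands beside the methyl-bearing carbon, the other beside the fluorine-bearing carbon.

A ring of six atoms can close across these ends in two orientations. In one, C5-C6 and C9-O8 form and the product is `CC[C@H:6]1[CH2:5][C:7](C)=[C:4](F)[CH2:9][O:8]1`. In the other, C9-C6 and C5-O8 form and the product is `CC[C@H:6]1[CH2:9][C:4](F)=[C:7](C)[CH2:5][O:8]1`. Both orientations share the remaining changes: C6-O8 drops to a single bond, the bond between C4 and C7 rises to a double bond, and both double bonds of the diene drop to single bonds. Each orientation also goes by two names. Path 2 is the exo form and path 1 the endo form of the orientation with C5-C6; path 3 is the endo form and path 4 the exo form of the orientation with C9-C6.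

How high does each path go above the separated molecules? Does the difference lie with the orientation or with the exo and endo name? How long are the new bonds at each transition state, and what charges do the methylene ends carry there?

Throughout, by bond order is meant the Wiberg bond order in the IAO basis, by charge the IAO charge, at B3LYP-D3(BJ)/def2-SVP.

Path 2 reaches a transition state in which the reacting atoms form a ring of six atoms, exo, with lengths of 2.02 Å for C5-C6 and 2.05 Å for C9-O8 at the transition state of path 2. The methylene ends there appear as C5 with a charge of -0.29 e and C9 with a charge of -0.17 e. Path 1 makes the same two bonds through an endo ring of six atoms, and its optimised structure shows lengths of 1.97 Å for C5-C6 and 2.09 Å for C9-O8 at the transition state of path 1. Its methylene ends appear as C5 with a charge of -0.28 e and C9 with a charge of -0.18 e. Here C5-C6 is further along than C9-O8 at the transition state of path 1.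

Path 3 turns to the other orientation, again through a ring of six atoms, endo, and its saddle point has lengths of 2.01 Å for C9-C6 and 2.07 Å for C5-O8 at the transition state of path 3. Its methylene ends appear as C9 with a charge of -0.33 e and C5 with a charge of -0.14 e. In this structure C9-C6 is further along than C5-O8 at the transition state of path 3. Path 4 is the exo ring of six atoms in that orientation, with lengths of 2.03 Å for C9-C6 and 2.06 Å for C5-O8 at the transition state of path 4. Its methylene ends appear as C9 with a charge of -0.34 e and C5 with a charge of -0.13 e. On the position of these saddle points, the transition state is central in all four paths.

How high are the four saddle points? Energies are given in electronic energy at ωB97M-V/def2-TZVP//B3LYP-D3(BJ)/def2-SVP in the gas phase, unless something else is named, and a barrier is counted from the separated molecules. Starting from the exo form of the orientation with the methylene end C5 on C6, the calculation gives a barrier on path 2 of 30.2 kcal/mol in electronic energy above the separated molecules at ωB97M-V/def2-TZVP//B3LYP-D3(BJ)/def2-SVP in the gas phase. Its endo partner comes to a barrier on path 1 of 29.2 kcal/mol in electronic energy above the separated molecules at ωB97M-V/def2-TZVP//B3LYP-D3(BJ)/def2-SVP in the gas phase. In the other orientation the endo form shows a barrier on path 3 of 26.3 kcal/mol in electronic energy above the separated molecules at ωB97M-V/def2-TZVP//B3LYP-D3(BJ)/def2-SVP in the gas phase. The exo form there has a barrier on path 4 of 27.6 kcal/mol in electronic energy above the separated molecules at ωB97M-V/def2-TZVP//B3LYP-D3(BJ)/def2-SVP in the gas phase.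

Within that orientation, path 3 is favoured over path 4, of the paths computed, and going from path 4 to path 3 lowers the barrier in electronic energy above the separated molecules at ωB97M-V/def2-TZVP//B3LYP-D3(BJ)/def2-SVP in the gas phase by 1.3 kcal/mol, from 27.6 kcal/mol to 26.3 kcal/mol. Between the two endo forms, going from path 1 to path 3 lowers the barrier in electronic energy above the separated molecules at ωB97M-V/def2-TZVP//B3LYP-D3(BJ)/def2-SVP in the gas phase by 2.9 kcal/mol, from 29.2 kcal/mol to 26.3 kcal/mol. The lowest barrier in electronic energy above the separated molecules at ωB97M-V/def2-TZVP//B3LYP-D3(BJ)/def2-SVP in the gas phase in the series is 26.3 kcal/mol, on path 3, and the four paths span a range of 3.9 kcal/mol between the lowest and the highest value of the barrier in electronic energy above the separated molecules at ωB97M-V/def2-TZVP//B3LYP-D3(BJ)/def2-SVP in the gas phase in the series.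

Turning to the two products, in rising order of the reaction energy in electronic energy between the separate, relaxed molecules of the two sides at ωB97M-V/def2-TZVP//B3LYP-D3(BJ)/def2-SVP in the gas phase: path 3, -27.4 kcal/mol, and path 4, -27.4 kcal/mol, about the same; path 1, -26.1 kcal/mol, and path 2, -26.1 kcal/mol, about the same. Does the reaction energy go along with the barrier here? Among the four paths, in every pair that differs in both, the lower barrier in electronic energy above the separated molecules at ωB97M-V/def2-TZVP//B3LYP-D3(BJ)/def2-SVP in the gas phase goes with the lower reaction energy between the separate, relaxed molecules of the two sides; in one further pair the barrier differs though the reaction energy does not.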